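The question is how high the barrier of the step below stands and how long its new bonds are at the saddle point. The drawn step is `c12c(cccc1)ccc(C(/[CH:9]=[CH:5]/c1csc3ccccc31)=O)c2O.[CH:3]1=[CH:7]C[CH:4]=[CH:8]1>>c1cccc2c1scc2[C@H:5]1[C@H:9](C(c2c(O)c3ccccc3cc2)=O)[C@H:7]2C[C@@H:4]1[CH:8]=[CH:3]2`. In the substrate, C9 carries the ketone and C5 carries the fused ring system with sulfur, and the other side of the ketone is a naphthyl ring bearing a hydroxyl group. In the cyclopentadiene, C4-C8 and C3-C7 are double bonds, joined by the single bond C8-C3. Going from left to right, C5-C4 and C9-C7 form. C9-C5, C4-C8 and C3-C7 each drop to a single bond, and C8-C3 becomes a double bond.

Read left to right, the step is a Diels-Alder reaction.

The forecaster had the structures, the changing bonds, the method and the questions, and no number. The forecaster reasoned that the ketone would draw electron density from the alkene and make C5 the electrophilic end. The forecaster thought the hydroxyl group on the naphthyl ring would act as a mild built-in acid at the carbonyl and increase the polarization. It expected C5-C4 to be clearly further advanced than C9-C7 in the transition state. The forecaster reasoned that the electron-rich ring on C5 would partly offset positive charge there; that should temper the difference between the two bonds. For the barrier the forecaster reasoned that the disubstituted alkene would sacrifice extended conjugation between aryl ring, alkene and carbonyl. The forecaster pictured a stacked pair of partners and argued that some of that contact would be lost at the transition state. That should add to the barrier, and the built-in acid should offset this only in part.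

Behind the geometries and energies stands a neural network potential, OrbMol v2. The potential was built to copy ωB97M-V/def2-TZVPD. Energies and geometries both carry a correction from a small network trained on related steps at the potential's target DFT level. Throughout, counting starts at the complex of the two partners, in gas-phase electronic energy.

For the height of the step, the calculation arrives at a barrier that comes to 18.3 kcal/mol. The blind guess of 19.0 kcal/mol for the barrier came out 0.7 kcal/mol too high. The step as a whole has a reaction energy that comes to -20.3 kcal/mol between the path's two minima. A single arrangement and conformer of the partners was followed, and a lower one may exist.

Now the electronic picture of the saddle point, where GFN2-xTB yielded the Wiberg bond orders and the charges. The substrate has taken up electron density at the saddle point, and the cyclopentadiene has given up electron density at the transition state. The new bonds appear as C5-C4 with a bond order of 0.37 in the transition state and C9-C7 with a bond order of 0.25. The alkene of the substrate has C9-C5 with a bond order of 1.40. The diene unit has C4-C8 with a bond order of 1.43, C8-C3 with a bond order of 1.39 and C3-C7 with a bond order of 1.50.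

Last come the distances. The finished skeleton has a C5-C4 separation of 1.57 Å at the product end and a C9-C7 distance of 1.57 Å at the end of the path. The computed saddle point shows C5-C4 at 2.09 Å. The guess of 2.12 Å for C5-C4 proved 0.03 Å too long. Across the other new bond, the same structure has C9-C7 measuring 2.34 Å at the transition state. The guess of 2.47 Å for C9-C7 lay 0.13 Å too long. The carbonyl group on the alkene lies under the diene (endo), and the other approach is not told here.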